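A: The forecaster saw the drawn structures, the list of bonds that change, and the level and medium asked about. It saw no energy, no distance and no bond order. The reactant is `CNC(=O)C(C)C`, with labels `C[CH:7](C)[C:2](=O)[NH:5][CH3:6]`.

B: What do the drawings alone say?

A: H7 sits on C7, the carbon that bears two methyl groups and is joined to the carbonyl carbon C2. H6 sits on C6, the methyl carbon on N5. C6-H6 breaks, C7-H7 breaks, and H6-H7 forms, so `[H][H]` leaves. What remains is `[CH2+:6][NH:5][C:2]([O-])=[C:7](C)C`, drawn with a negative oxygen and a positive C6. At the saddle point the reacting atoms form a ring of six atoms.

B: How did the forecaster get from there to a barrier?

A: The forecaster reasoned that a charge-separated product without any surrounding medium would be very costly. It thought that nothing in the skeleton would pay back two strong bonds from carbon to hydrogen. The forecaster judged that the methyl groups on C7 and the lone pair on N5 would give only some relief. The step was expected to be strongly uphill, and the barrier was expected to be beyond ordinary thermal reach.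

B: And the look of the transition state?

A: The forecaster argued that so costly a step should have a product-like, late saddle point. The H6-H7 distance was expected to lie close to that of free dihydrogen. C7-H7 was expected to be stretched clearly past a normal bond.

B: Then the calculation. Geometry before energy, please.

A: The optimised saddle point has a single imaginary frequency of 648i cm-1. It shows H6-H7 at 0.90 Å at the transition state, against H6-H7 at 0.76 Å at the product end of the path. On that distance, the blind forecast of 0.92 Å for H6-H7 at the transition state is 0.02 Å longer than the calculated value and counts as a hit.

B: Next C7-H7.

A: That bond starts with C7-H7 at 1.11 Å at the reactant end of the path, and the saddle point has C7-H7 at 1.78 Å at the transition state. The forecast of 1.55 Å for C7-H7 is 0.23 Å shorter than the calculated value.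

B: What about its partner at the other end of the chain?

A: In the computed structures, C6-H6 at the transition state, 1.84 Å, is longer than C7-H7, 1.78 Å. As for the motion along the path, along the path C7-H7 and C6-H6 change together.

B: How far have the bonds come, counted in bond order?

A: A convention comes in here: by bond order is meant the Wiberg bond order in the IAO basis, by charge the IAO charge, at B3LYP-D3(BJ)/def2-SVP. By that count, H6-H7 has covered 67% of the way to its product bond order at the transition state, and C7-H7 has covered 74% of the way to its product bond order. Over all three, the three forming and breaking bonds have made 72% of their change in bond order on average. Regarding where the saddle point lies, the blind forecast that the transition state would be late holds: the saddle point is late.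

B: Do the charges on the two hydrogens move?

A: H6 goes from a charge of 0.13 e on H6 at the reactant end of the path to a charge of -0.07 e on H6 at the transition state. H7 goes from a charge of 0.11 e on H7 at the reactant end of the path to a charge of 0.03 e on H7 at the transition state.

B: Now the energies. Counted how?

A: For everything that comes now, barriers are counted from the minimum at the reactant end of the path; unless something else is named they are given in electronic energy, in the gas phase, at ωB97M-V/def2-TZVP//B3LYP-D3(BJ)/def2-SVP. The calculation finds a reaction energy of 79.4 kcal/mol in electronic energy between the minima at the two ends of the path at ωB97M-V/def2-TZVP//B3LYP-D3(BJ)/def2-SVP in the gas phase.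

B: And the height of the saddle point?

A: The climb comes out as a barrier of 99.6 kcal/mol in electronic energy above the minimum at the reactant end of the path at ωB97M-V/def2-TZVP//B3LYP-D3(BJ)/def2-SVP in the gas phase. The blind forecast of 92.0 kcal/mol for the barrier in electronic energy above the minimum at the reactant end of the path at ωB97M-V/def2-TZVP//B3LYP-D3(BJ)/def2-SVP in the gas phase lies 7.6 kcal/mol under the calculated value.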